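Which bonds have to be made and broken in `O=[C:6]1[CH2:3][CH:7]=[C:9](c2ccncc2)[CH2:1][O:2]1>>O=[C:6]=[O:2].c1cc([C:9]([CH:7]=[CH2:3])=[CH2:1])ccn1`?

As drawn, from left to right, this step is a retro-hetero-Diels-Alder loss of carbon dioxide from a 3,6-dihydro-2-pyranone to a diene.

Two bonds have to break: C3-C6 and C1-O2. Every other change lies in a bond that already exists as drawn, and no pair of atoms that stands apart in the reactant ends up bonded.

Let us read those atoms off the reactant. It is a six-membered ring of five carbons and one oxygen. Start at C6, the carbonyl carbon, which carries an oxygen outside the ring. Next to it stands C3, a methylene. Then comes C7, which bears one hydrogen, and C7 is joined by the ring's double bond to C9. C9 bears the pyridine ring, attached through the carbon opposite that ring's nitrogen. The pyridine atoms carry no labels, and none of their bonds is among those that change. Beyond C9 stands C1, a second methylene, and C1 is bonded to O2, the ring oxygen, which is in turn bonded to C6. So C6 and O2 make up the ester group of the ring.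

Breaking C3-C6 and C1-O2 opens the ring at two places and gives two molecules. One is carbon dioxide: O2-C6 rises to a double bond, and C6 now bears two double bonds to oxygen. The other is the diene, a chain of C3, C7, C9 and C1. In it, C3-C7 rises to a double bond, C9-C1 rises to a double bond, and C7-C9 drops to a single bond. C3 and C1 are now methylene ends, and the pyridine ring stays on C9. Every hydrogen stays on its carbon.

In this class one molecule passes through the saddle point; level, geometries and harmonic frequencies: B3LYP-D3(BJ)/def2-SVP; an ideal gas, 298.15 K, 1 atm; barriers count from the reactant at its lowest located minimum.

From electronic to Gibbs free energy a barrier adds three changes: zero-point energy, thermal enthalpy, and entropy times minus the temperature.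

In electronic energy 41.2 kcal/mol, in free energy 38.9 kcal/mol: this reaction's correction comes to -2.3 kcal/mol.

491 reactions of the class are counted: their median correction is -2.2 kcal/mol, and four of five run from -2.9 kcal/mol to -1.4 kcal/mol; here it lies inside that range.

Taking 2.2 kcal/mol off the electronic barrier of each of these reactions gave the one in free energy to within 0.8 kcal/mol in at least four cases in five: the margin to keep.

41.2 kcal/mol less 2.2 kcal/mol leaves 39.0 kcal/mol; computed: 38.9 kcal/mol; the gap, 0.1 kcal/mol, lies inside the margin.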